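In `CC[C:4]([CH:9]=[CH2:7])=[N+:3]=[N-:5]>>CC[C:4]1=[CH:9][CH2:7][N:5]=[N:3]1`, C4, the carbon of the diazo unit, bears an ethyl group and a vinyl group. The vinyl group is attached through C9, which carries one hydrogen, and ends in the methylene carbon C7. The step drawn here, read from left to right, is a 1,5-electrocyclisation of a vinyldiazo compound to a 3H-pyrazole. In the reactant, C4 is doubly bonded to N3, which has the formal positive charge, and N3 is doubly bonded to the terminal N5, which has the formal negative charge. C7-N5 forms, joining the two ends of the chain C7, C9, C4, N3, N5. C7-C9 drops to a single bond, C9-C4 rises to a double bond, and C4-N3 drops to a single bond. The product is a five-membered ring without formal charges, its methylene carbon C7 now bonded to N5 and its C4 bearing the ethyl group. Both barriers are electronic energies in the gas phase, counted from the reactant at its lowest located minimum, on geometries from B3LYP-D3(BJ)/def2-SVP. This step's barrier is 25.6 kcal/mol at B3LYP/def2-SVP and 25.4 kcal/mol at B3LYP-D3(BJ)/def2-SVP: it moves by -0.2 kcal/mol. The median move among 99 steps of its class computed alike is -0.3 kcal/mol; eight of ten are found in the span from -0.7 kcal/mol to 0.0 kcal/mol: this step lies inside that span. In the median the class hardly moves, by -0.3 kcal/mol: what matters is the allowance; what carries over to a next step computed alike is the barrier at B3LYP/def2-SVP plus the class's median, with an allowance of 0.4 kcal/mol, as an estimate of the barrier at B3LYP-D3(BJ)/def2-SVP: for eight of ten or more of the counted steps the allowance was enough. Left as it stands, this step's 25.6 kcal/mol at B3LYP/def2-SVP lies 0.2 kcal/mol from its barrier at B3LYP-D3(BJ)/def2-SVP; the class's median added gives a sum of 25.3 kcal/mol, 0.1 kcal/mol away: within the allowance. This step is one of the 99 steps counted.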